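Read as drawn, `C/[CH:4]=[N+:8](/C)[O-:6].c1ccc(C[C:3]#[CH:9])nc1>>C[C@H:4]1[N:8](C)[O:6][CH:9]=[C:3]1Cc1ccccn1` places a methyl group and one hydrogen on C4, which is double-bonded to N8. Another methyl group and O6 sit on N8, which carries the positive formal charge, and O6 carries the negative one. C9 is the terminal carbon of the triple bond and bears one hydrogen. C3 carries a methylene group, and that methylene joins the ring carbon next to the pyridine nitrogen. C4-C3 and O6-C9 form as new bonds, C3-C9 drops to a double bond, and C4-N8 drops to a single bond. The product holds a five-membered ring. As drawn, from left to right, this step is a 1,3-dipolar cycloaddition of a nitrone to an alkyne.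

From these structures one would expect the methylene to keep the pyridine ring from conjugating with the triple bond or polarising it. The forecaster reasoned that the frontier-orbital gap should stay fairly large, and that the alkyne should pay for bending out of its linear geometry. The forecaster reasoned that trading two pi bonds for two sigma bonds should make the step clearly exothermic, and that the weak nitrogen-oxygen single bond left in the ring should temper the gain.

Here the level is ωB97M-V/def2-TZVP//B3LYP-D3(BJ)/def2-SVP in the gas phase, energies are told in electronic energy and a barrier is measured from the separated molecules, save where something else is named. The bare electronic energy gives a barrier of 14.9 kcal/mol at ωB97M-V/def2-TZVP//B3LYP-D3(BJ)/def2-SVP in the gas phase, in electronic energy, above the separated molecules. The blind forecast of 19.0 kcal/mol for the barrier in electronic energy above the separated molecules at ωB97M-V/def2-TZVP//B3LYP-D3(BJ)/def2-SVP in the gas phase proved 4.1 kcal/mol too high.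

Zero-point energy comes next, with a barrier of 16.6 kcal/mol at ωB97M-V/def2-TZVP//B3LYP-D3(BJ)/def2-SVP in the gas phase, in electronic energy with zero-point energy, above the separated molecules. The enthalpy of activation is the heat content of the saddle point minus that of the reactants, which is the electronic energy plus zero-point and thermal energy and the pressure-volume term. For enthalpy the calculation has a barrier of 15.9 kcal/mol at ωB97M-V/def2-TZVP//B3LYP-D3(BJ)/def2-SVP in the gas phase, in enthalpy, above the separated molecules. Passing to free energy brings a barrier of 29.7 kcal/mol at ωB97M-V/def2-TZVP//B3LYP-D3(BJ)/def2-SVP in the gas phase, in free energy (harmonic, 1 atm), above the separated molecules. With the low modes treated after Grimme, the figure is a barrier of 30.5 kcal/mol at ωB97M-V/def2-TZVP//B3LYP-D3(BJ)/def2-SVP in the gas phase, in free energy (low modes after Grimme, 1 atm), above the separated molecules. The standard state is the remaining choice, and it gives a barrier of 27.8 kcal/mol at ωB97M-V/def2-TZVP//B3LYP-D3(BJ)/def2-SVP in the gas phase, in free energy (harmonic, 1 M), above the separated molecules. The same standard state with the low modes after Grimme gives a barrier of 28.6 kcal/mol at ωB97M-V/def2-TZVP//B3LYP-D3(BJ)/def2-SVP in the gas phase, in free energy (low modes after Grimme, 1 M), above the separated molecules.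

All of these count from the separated molecules. The two partners also form a complex, and that minimum is a starting point of its own. Counted from there, the computed climb is a barrier of 21.8 kcal/mol at ωB97M-V/def2-TZVP//B3LYP-D3(BJ)/def2-SVP in the gas phase, in electronic energy, above the complex of the two partners. In free energy the complex serves as the zero for a barrier of 23.8 kcal/mol at ωB97M-V/def2-TZVP//B3LYP-D3(BJ)/def2-SVP in the gas phase, in free energy (low modes after Grimme, 1 atm), above the complex of the two partners. Counted from the complex of the two partners the barrier in electronic energy at B3LYP-D3(BJ)/def2-SVP in the gas phase is 8.9 kcal/mol higher than counted from the separated molecules. The depth of the complex is no sharp number here: in a double-zeta basis close partners borrow each other's basis functions, and that lowers both the complex and the transition state by a few kcal/mol against the separated molecules.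

The step ends at `C[C@@H]1C(Cc2ccccn2)=CON1C`. The step has a -47.1 kcal/mol reaction energy at ωB97M-V/def2-TZVP//B3LYP-D3(BJ)/def2-SVP in the gas phase, in electronic energy, between the separate, relaxed molecules of the two sides. The blind forecast of -31.0 kcal/mol for the reaction energy in electronic energy between the separate, relaxed molecules of the two sides at ωB97M-V/def2-TZVP//B3LYP-D3(BJ)/def2-SVP in the gas phase proved 16.1 kcal/mol too high. The path has a -41.0 kcal/mol reaction energy at ωB97M-V/def2-TZVP//B3LYP-D3(BJ)/def2-SVP in the gas phase, in electronic energy, between the minima at the two ends of the path.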